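Begin with what the drawings allow. The reactant `C[C@@]1(CO)[CH2:7][NH:6]1` is a three-membered ring of one nitrogen and two carbons. One ring carbon carries a methyl group and a hydroxymethyl group; the other ring carbon, C7, carries hydrogens, and the ring nitrogen N6 carries one. With its labels the reactant is `C[C@]1(CO)[NH:6][CH2:7]1`. The product `C[C@]1(CO)[NH2+:6][CH-:7]1` keeps the same ring and the same two groups on the quaternary carbon. What differs is where H7 is attached and where the formal charges stand: N6 now bears two hydrogens and a positive charge, C7 has one hydrogen and a negative charge.

Which bonds must change to get from one drawing to the other? C7-H7 breaks, and N6-H7 forms. N6 and C7 are direct neighbours in the ring, so the hydrogen moves between adjacent atoms, and at the saddle point the reacting atoms H7, N6 and C7 form a ring of three atoms. Nothing else in the drawings changes its connections.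

What has to be fixed before an energy means anything? Its convention: unless something else is named, an energy here is an electronic energy at ωB97M-V/def2-TZVP on geometries from B3LYP-D3(BJ)/def2-SVP in the gas phase, and a barrier is counted from the minimum at the reactant end of the path. How high is the climb for this hydrogen shift? The saddle point stands for a 70.3 kcal/mol barrier in electronic energy above the minimum at the reactant end of the path at ωB97M-V/def2-TZVP//B3LYP-D3(BJ)/def2-SVP in the gas phase. And where does the charge-separated product lie? The path ends with a reaction energy of 45.3 kcal/mol in electronic energy between the minima at the two ends of the path at ωB97M-V/def2-TZVP//B3LYP-D3(BJ)/def2-SVP in the gas phase. As for the position of the saddle point along the path, the transition state is late.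

Now the sceptic's question: what was there to go on before this calculation existed? One needs a set of related reactions, and one needs to know exactly what relates them.

What makes these reactions one class: N6-H7 forms, and C7-H7 breaks; one reactant molecule; the data set of Grambow, Pattanaik and Green, computed anew at B3LYP-D3(BJ)/def2-SVP. Nothing else is shared by rule. The numbers of the class are counted over 52 of the reactions of this class from the data set of Grambow, Pattanaik and Green that we have computed anew, drawn by lot, each with a path of our own that joins its two ends.

Where does the middle of that set lie? The anchor is a median barrier of the class of 75.6 kcal/mol in electronic energy above the minimum at the reactant end of the path. How far down does the set reach? Beside the median stands a 10th-percentile barrier of the class of 64.9 kcal/mol. What does this give for the present case when the case itself is held out? In the event, the class card's estimate of 75.8 kcal/mol for the barrier in electronic energy above the minimum at the reactant end of the path at ωB97M-V/def2-TZVP//B3LYP-D3(BJ)/def2-SVP in the gas phase, made without this reaction, came out 5.5 kcal/mol too high. How trustworthy is such a number over the set as counted? The check yields a mean absolute error of 8.9 kcal/mol for the card's own estimate of the barrier in electronic energy (the median of the other members), each member left out in turn, and for 10% of the members the left-out estimate lies within two kcal/mol of the calculated barrier.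

The same question can be put to the geometry of the saddle point. What lengths do the two changing bonds take in the set? The calculations give a median N6-H7 length of 1.18 Å at the transition states of the class and a median C7-H7 length of 1.39 Å, with a 90th-percentile C7-H7 length of 1.57 Å. How did these serve for the bond to nitrogen? Here the class card's estimate of 1.18 Å for N6-H7 at the transition state, made without this reaction, came out 0.02 Å too long. And for the bond to carbon? There the class card's estimate of 1.39 Å for C7-H7 at the transition state, made without this reaction, came out 0.03 Å too short. The optimised saddle point of this reaction itself has 1.16 Å for N6-H7 and 1.42 Å for C7-H7 at the transition state.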